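`C[C@:8]1([CH:1]=O)[CH:9]=[CH:6][CH:2]=[C:5]1c1ccoc1`

In the reactant the ring carbon C8 is saturated and carries two groups: a methyl group and the formyl group whose carbon is C1. C8 has two ring neighbours, C9, which bears a hydrogen, and C5, which bears a furan ring. The step as drawn is `C[C@:8]1([CH:1]=O)[CH:9]=[CH:6][CH:2]=[C:5]1c1ccoc1>>C[C:8]1=[C:5](c2ccoc2)[CH:2]=[CH:6][C@@H:9]1[CH:1]=O`. In the same step C1-C9 forms and C1-C8 breaks; C8-C5 rises to a double bond, C6-C2 rises to a double bond, C9-C6 drops to a single bond and C2-C5 drops to a single bond.

As drawn, from left to right, this step is a [1,5]-sigmatropic shift of an acyl group around a cyclopentadiene ring.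

The forecaster reasoned that the empty carbon-oxygen pi orbital of the formyl group would accept electron density from the ring during the migration. It reasoned that neither the methyl group nor the furan ring should hinder the shift much. From the structures one would expect the formyl group to move with some ease. For the energy of the two sides, the forecaster reasoned that the product should be favoured. It argued that the quaternary centre would be gone and that the methyl group would sit on a ring double bond. It expected the step to run downhill.

For the count that follows, unless something else is named, an energy here is an electronic energy at ωB97M-V/def2-TZVP on geometries from B3LYP-D3(BJ)/def2-SVP in the gas phase, and a barrier is counted from the reactant at its lowest located minimum. The calculation gives a barrier in electronic energy above the reactant at its lowest located minimum at ωB97M-V/def2-TZVP//B3LYP-D3(BJ)/def2-SVP in the gas phase that comes to 16.6 kcal/mol. On the height of this climb, the blind forecast of 22.0 kcal/mol for the barrier in electronic energy above the reactant at its lowest located minimum at ωB97M-V/def2-TZVP//B3LYP-D3(BJ)/def2-SVP in the gas phase was 5.4 kcal/mol too high.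

The other kinds of energy start from this electronic value. With zero-point energy included, the saddle point carries a barrier in electronic energy with zero-point energy above the reactant at its lowest located minimum at ωB97M-V/def2-TZVP//B3LYP-D3(BJ)/def2-SVP in the gas phase that comes to 15.7 kcal/mol. Enthalpy yields a barrier in enthalpy above the reactant at its lowest located minimum at ωB97M-V/def2-TZVP//B3LYP-D3(BJ)/def2-SVP in the gas phase that comes to 15.4 kcal/mol. The harmonic free energy yields a barrier in free energy (harmonic, 1 atm) above the reactant at its lowest located minimum at ωB97M-V/def2-TZVP//B3LYP-D3(BJ)/def2-SVP in the gas phase that comes to 16.0 kcal/mol. With the low modes treated after Grimme, the figure is a barrier in free energy (low modes after Grimme, 1 atm) above the reactant at its lowest located minimum at ωB97M-V/def2-TZVP//B3LYP-D3(BJ)/def2-SVP in the gas phase that comes to 16.0 kcal/mol. The standard state fixes the reference concentration or pressure at which each dissolved species is counted in a free energy. On the molar standard state the two treatments give a barrier in free energy (harmonic, 1 M) above the reactant at its lowest located minimum at ωB97M-V/def2-TZVP//B3LYP-D3(BJ)/def2-SVP in the gas phase that comes to 16.0 kcal/mol and a barrier in free energy (low modes after Grimme, 1 M) above the reactant at its lowest located minimum at ωB97M-V/def2-TZVP//B3LYP-D3(BJ)/def2-SVP in the gas phase that comes to 16.0 kcal/mol.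

The starting point of the count is a separate choice. Taken from the other zero on this path, the climb is a barrier in electronic energy above the minimum at the reactant end of the path at ωB97M-V/def2-TZVP//B3LYP-D3(BJ)/def2-SVP in the gas phase that comes to 15.9 kcal/mol.

Now for where the step leads. The path ends with a reaction energy of 0.4 kcal/mol in electronic energy between the minima at the two ends of the path at ωB97M-V/def2-TZVP//B3LYP-D3(BJ)/def2-SVP in the gas phase. The geometry method gives a reaction energy of 0.7 kcal/mol in electronic energy between the minima at the two ends of the path at B3LYP-D3(BJ)/def2-SVP in the gas phase. The relaxed molecules show a reaction energy of 0.9 kcal/mol in electronic energy between the separate, relaxed molecules of the two sides at ωB97M-V/def2-TZVP//B3LYP-D3(BJ)/def2-SVP in the gas phase. The blind forecast of -5.0 kcal/mol for the reaction energy in electronic energy between the separate, relaxed molecules of the two sides at ωB97M-V/def2-TZVP//B3LYP-D3(BJ)/def2-SVP in the gas phase was 5.9 kcal/mol too low.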